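I start with what is drawn. The nitrone `[CH2:9]=[N+:4]([O-:1])CC(=O)OC` has a bare methylene end at C9. C9 is double-bonded to N4. N4 also carries O1 and a methylene group that leads to the ester group. The alkyne `C[C:8]#[C:2]Br` has two different ends. C8 bears a methyl group. C2 bears the bromine. So the nitrone ends C9 and O1 can meet the alkyne in two ways. I write both down before going on.

One way: C9-C8 forms and O1-C2 forms. That puts the bromo-bearing carbon at oxygen and gives `COC(=O)C[N:4]1[CH2:9][C:8](C)=[C:2](Br)[O:1]1`. The other way: C9-C2 forms and O1-C8 forms. That puts the bromo-bearing carbon at carbon and gives `COC(=O)C[N:4]1[CH2:9][C:2](Br)=[C:8](C)[O:1]1`. Each product has a five-membered ring made of N4, C9, the two alkyne carbons and O1. C9-N4 drops to a single bond in both products. C8-C2 drops to a double bond in both. With labels, the one way is `COC(=O)C[N+:4](=[CH2:9])[O-:1].C[C:8]#[C:2]Br>>COC(=O)C[N:4]1[CH2:9][C:8](C)=[C:2](Br)[O:1]1` and the other is `COC(=O)C[N+:4](=[CH2:9])[O-:1].C[C:8]#[C:2]Br>>COC(=O)C[N:4]1[CH2:9][C:2](Br)=[C:8](C)[O:1]1`.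

What would the structures alone lead one to think? The forecaster reasoned that the choice would lie on the alkyne. The forecaster reasoned that the bromine would feed lone-pair density into the triple bond. It reasoned that C2 would then be the more electrophilic end and that C8 would be the electron-rich end. The forecaster argued that O1 would bond most readily to C2 as the nucleophilic end of the dipole. It thought that C9 would pair best with C8. The forecaster expected that the path with the bromo-bearing carbon at oxygen would have the lower barrier. It expected that a definite gap would separate the two paths.

Energies are given in electronic energy at ωB97M-V/def2-TZVP//B3LYP-D3(BJ)/def2-SVP in the gas phase, unless something else is named, and a barrier is counted from the separated molecules.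

Now the order of the two paths. The blind forecast that the bromo-bearing carbon at oxygen path would have the lower barrier does not hold: the barrier in electronic energy above the separated molecules at ωB97M-V/def2-TZVP//B3LYP-D3(BJ)/def2-SVP in the gas phase on the bromo-bearing carbon at carbon path, 9.5 kcal/mol, is lower than that on the bromo-bearing carbon at oxygen path, 11.6 kcal/mol.

Then the size of the gap. The blind forecast of 2.0 kcal/mol for the gap by which the bromo-bearing carbon at oxygen path would lie below the other, both barriers taken in electronic energy above the separated molecules at ωB97M-V/def2-TZVP//B3LYP-D3(BJ)/def2-SVP in the gas phase, came out 4.1 kcal/mol too large.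

The bromo-bearing carbon at carbon path is favoured over the bromo-bearing carbon at oxygen path, of the paths computed, and the barrier in electronic energy above the separated molecules at ωB97M-V/def2-TZVP//B3LYP-D3(BJ)/def2-SVP in the gas phase of the bromo-bearing carbon at carbon path lies 2.1 kcal/mol below that of the bromo-bearing carbon at oxygen path.

I walk up to each saddle point next. At both, the reacting atoms form a ring of five atoms. I look at the two new bonds in each. One saddle point has 2.26 Å for C9-C8 and 2.16 Å for O1-C2 at the transition state of the bromo-bearing carbon at oxygen path. To say how far those bonds have come, I need the convention. Bond orders are Wiberg bond orders in the IAO basis and charges are IAO charges, at B3LYP-D3(BJ)/def2-SVP. C9-C8 and O1-C2 are about equally far along at the transition state of the bromo-bearing carbon at oxygen path. The other saddle point has 2.21 Å for C9-C2 and 2.25 Å for O1-C8 at the transition state of the bromo-bearing carbon at carbon path. Where do the two saddle points sit on their paths? The transition state is early in both paths.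

Now I turn to the charges, beginning with the nitrone ends. The two paths are about the same in the charge on C9 and the charge on O1, all at the transition state. I move to the alkyne carbons, where the two paths part. At one saddle point I find a charge of -0.09 e on C8 at the transition state of the bromo-bearing carbon at oxygen path and a charge of -0.16 e on C2. The other saddle point carries a charge of -0.25 e on C2 at the transition state of the bromo-bearing carbon at carbon path and a charge of 0.02 e on C8.

Then the ring products. The reaction energy in electronic energy between the separate, relaxed molecules of the two sides at ωB97M-V/def2-TZVP//B3LYP-D3(BJ)/def2-SVP in the gas phase on the bromo-bearing carbon at oxygen path, -57.2 kcal/mol, is higher than that on the bromo-bearing carbon at carbon path, -60.1 kcal/mol.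

One more pair of barriers remains for me to set down. The barrier in electronic energy above the separated molecules at B3LYP-D3(BJ)/def2-SVP in the gas phase on the bromo-bearing carbon at oxygen path, 6.3 kcal/mol, is higher than that on the bromo-bearing carbon at carbon path, 3.8 kcal/mol.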